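`[Cl:5][C:8][Cl:7].CC[C:3]#[C:9]C(=O)OC`

What sits at the reacting atoms as drawn? C8 carries two chlorine atoms, Cl5 and Cl7. C3 carries an ethyl group. C9 carries the methyl ester group, bonded to it through the carbonyl carbon. The step as drawn is `[Cl:5][C:8][Cl:7].CC[C:3]#[C:9]C(=O)OC>>CC[C:3]1=[C:9](C(=O)OC)[C@:8]1([Cl:5])[Cl:7]`. As drawn, from left to right, this step is an addition of a singlet carbene to an alkyne (a cyclopropene forms).

Which molecules stand on each side? The left side has two separate molecules. Dichlorocarbene, `[Cl:5][C:8][Cl:7]`, is a single carbon, C8, with two bonds to chlorine and no formal charge. The alkyne ester, `CC[C:3]#[C:9]C(=O)OC`, has its triple bond between C3 and C9. The right side has one molecule, `CC[C:3]1=[C:9](C(=O)OC)[C:8]1([Cl:5])[Cl:7]`, with a three-membered ring. That ring consists of C3, C8 and C9.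

Which bonds are new on the right? Two bonds form, C8-C3 and C8-C9, and both belong to the carbene carbon. C8 has two bonds on the left and four on the right. The two alkyne carbons that receive these bonds are unlike, one bearing the ethyl group and the other the ester group.

What is gone on the right? The drawing breaks no bond outright. What is gone is the triple bond: C3-C9 is drawn triple on the left and double on the right, where it is a ring bond. The ester carbonyl is attached to an alkyne carbon on the left and to a ring alkene carbon on the right.

Both reaction energies are differences between the separate, relaxed molecules of the two sides, product side less reactant side; the level is B3LYP-D3(BJ)/def2-SVP in the gas phase, for geometries and harmonic frequencies too; in this class two molecules become one; free energies are for ideal gases at 298.15 K, each species at 1 atm. This step's reaction energy: -73.0 kcal/mol in electronic energy, -57.0 kcal/mol in free energy; the correction is +16.0 kcal/mol. By itself the entropy term is +13.3 kcal/mol: of two molecules' translation and rotation only one molecule's is left in the product; beside the entropy term stands +2.7 kcal/mol of zero-point energy and thermal enthalpy. Over all 22,021 computed steps in which two molecules become one, whatever their class, none larger than 28 non-hydrogen atoms, the middle one of the corrections is +18.1 kcal/mol; four in five stay between +16.1 kcal/mol and +19.7 kcal/mol; without a class to go by, the estimate is the electronic reaction energy plus 18.1 kcal/mol, give or take 2.0 kcal/mol. That count is mostly of cycloadditions, though, and a whole class of any kind can lie outside its margin, often at about 15 kcal/mol. In this class by itself 239 steps are counted: a median correction of +16.0 kcal/mol, with four in five from +15.2 kcal/mol to +16.9 kcal/mol; this step lies inside that range. The finer rule puts the reaction energy in free energy of a further step of the class at its electronic reaction energy plus 16.0 kcal/mol, margin 0.9 kcal/mol, as far as that range reaches from the median; the margins told here describe the correction's spread, not the reaction energy's accuracy. This step by the coarser rule: -54.9 kcal/mol, against -57.0 kcal/mol from the calculation, a gap of 2.1 kcal/mol, outside that rule's margin of 2.0 kcal/mol. With the class's median, -73.0 kcal/mol plus 16.0 kcal/mol, the estimate for this step, -57.0 kcal/mol, meets the computed value to the tenth; the nearer estimate is the class's.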